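`C[C:2](O)([C:4](N)=[O:1])[C:3](N)=O`

The question is how high the barrier of one rearrangement stands at each level of theory applied to its structures, and what the step costs overall.

C2 carries a methyl group, a hydroxyl group and two amide carbons, C3 and C4. Each amide carbon bears an amino group and a carbonyl oxygen, and the oxygen on C4 is O1. The step as drawn is `C[C:2](O)([C:4](N)=[O:1])[C:3](N)=O>>C/[C:2](O)=[C:4](/N)[O:1][C:3](N)=O`.

Reading the two sides, C3 leaves C2 and attaches to O1. The C2-C3 bond breaks and the C3-O1 bond forms. C2-C4 rises to a double bond, and C4-O1 drops to a single bond. C3 keeps its amino group and its own carbonyl oxygen, while C2 keeps the methyl and hydroxyl groups and C4 keeps its amino group. At the saddle point the reacting atoms C2, C3, O1 and C4 form a ring of four atoms.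

The saddle point and the minima on both sides were optimised at B3LYP-D3(BJ)/def2-SVP, and every other level here is a single point on those structures. How high is this saddle point, and what does the step cost? Energies are given in electronic energy at B3LYP-D3(BJ)/def2-SVP in the gas phase, unless something else is named, and a barrier is counted from the minimum at the reactant end of the path. The calculation gives a 76.7 kcal/mol barrier in electronic energy above the minimum at the reactant end of the path at B3LYP-D3(BJ)/def2-SVP in the gas phase. The step as a whole comes out as a reaction energy in electronic energy between the minima at the two ends of the path at B3LYP-D3(BJ)/def2-SVP in the gas phase that comes to 26.8 kcal/mol.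

What remains of these numbers once the dispersion term is taken away? A single point answers with a 76.1 kcal/mol barrier in electronic energy above the minimum at the reactant end of the path at B3LYP/def2-SVP//B3LYP-D3(BJ)/def2-SVP in the gas phase. For the whole step there is a reaction energy in electronic energy between the minima at the two ends of the path at B3LYP/def2-SVP//B3LYP-D3(BJ)/def2-SVP in the gas phase that comes to 24.7 kcal/mol. At B3LYP-D3(BJ)/def2-SVP, in electronic energy, the D3(BJ) dispersion term moves the barrier, counted from the minimum at the reactant end of the path, by 0.6 kcal/mol, which counts as about the same.

Two levels remain, each with a functional of its own, and both share one basis set. What do they say of this saddle point? The first of them returns a 76.1 kcal/mol barrier in electronic energy above the minimum at the reactant end of the path at M06-2X/def2-TZVP//B3LYP-D3(BJ)/def2-SVP in the gas phase. For the whole step it has a reaction energy in electronic energy between the minima at the two ends of the path at M06-2X/def2-TZVP//B3LYP-D3(BJ)/def2-SVP in the gas phase that comes to 24.0 kcal/mol. Going from B3LYP-D3(BJ)/def2-SVP to M06-2X/def2-TZVP//B3LYP-D3(BJ)/def2-SVP, in electronic energy in the gas phase, moves the barrier, counted from the minimum at the reactant end of the path, by 0.6 kcal/mol, which counts as about the same.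

The second returns a 76.3 kcal/mol barrier in electronic energy above the minimum at the reactant end of the path at ωB97M-V/def2-TZVP//B3LYP-D3(BJ)/def2-SVP in the gas phase. Its figure for the whole step is a reaction energy in electronic energy between the minima at the two ends of the path at ωB97M-V/def2-TZVP//B3LYP-D3(BJ)/def2-SVP in the gas phase that comes to 26.4 kcal/mol. Going from B3LYP-D3(BJ)/def2-SVP to ωB97M-V/def2-TZVP//B3LYP-D3(BJ)/def2-SVP, in electronic energy in the gas phase, moves the barrier, counted from the minimum at the reactant end of the path, by 0.4 kcal/mol, which counts as about the same.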